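`CC(=O)O[C:9]1=[CH:3][C:10](=[O:1])[C:7](=[O:5])[O:6]1`

An acetoxy group sits on C9, and C9 is joined by a double bond to C3, the one ring carbon that bears a hydrogen. Beside C3 stands C10, a ketone carbon with O1. C7 carries O5 and links C10 to the ring oxygen O6, which closes the five-membered ring back to C9. The reaction as drawn is `CC(=O)O[C:9]1=[CH:3][C:10](=[O:1])[C:7](=[O:5])[O:6]1>>CC(=O)O[C:9]([CH:3]=[C:10]=[O:1])=[O:6].[C-:7]#[O+:5]`. The step drawn here, read from left to right, is a loss of carbon monoxide from a furan-2,3-dione to an alpha-oxoketene.

What has to change? Two bonds break, O6-C7 and C7-C10, so C7 leaves with O5 as carbon monoxide. O6-C9 rises to a double bond, C10-C3 rises to a double bond, C7-O5 rises to a triple bond, and C3-C9 drops to a single bond. C10 and O1 end in the ketene, and O6 ends as a carbonyl oxygen on C9.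

What would such a step cost? The forecaster reasoned that breaking two bonds in one step would cost energy before the departing carbon monoxide and the conjugated ketene paid it back. It reasoned that the acetoxy group on C9 would make O6 a somewhat poorer donor and so raise the barrier slightly.

And the balance of the step? The forecaster expected carbon monoxide and the relief of the adjacent carbonyls to count in favour of the products. It expected two strong bonds traded for one cumulated double bond to count against them, and it expected a step ending uphill.

How high is the barrier itself? Unless something else is named, an energy here is an electronic energy at ωB97M-V/def2-TZVP on geometries from B3LYP-D3(BJ)/def2-SVP in the gas phase, and a barrier is counted from the reactant at its lowest located minimum. In the calculation, the climb to the saddle point is a barrier in electronic energy above the reactant at its lowest located minimum at ωB97M-V/def2-TZVP//B3LYP-D3(BJ)/def2-SVP in the gas phase that comes to 20.9 kcal/mol. The blind forecast of 31.0 kcal/mol for the barrier in electronic energy above the reactant at its lowest located minimum at ωB97M-V/def2-TZVP//B3LYP-D3(BJ)/def2-SVP in the gas phase came out 10.1 kcal/mol too high.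

Does the kind of energy move that number? With zero-point energy included, the step shows a barrier in electronic energy with zero-point energy above the reactant at its lowest located minimum at ωB97M-V/def2-TZVP//B3LYP-D3(BJ)/def2-SVP in the gas phase that comes to 18.1 kcal/mol. Enthalpy gives a barrier in enthalpy above the reactant at its lowest located minimum at ωB97M-V/def2-TZVP//B3LYP-D3(BJ)/def2-SVP in the gas phase that comes to 18.8 kcal/mol. Free energy brings a barrier in free energy (harmonic, 1 atm) above the reactant at its lowest located minimum at ωB97M-V/def2-TZVP//B3LYP-D3(BJ)/def2-SVP in the gas phase that comes to 16.8 kcal/mol. The treatment of low modes gives a barrier in free energy (low modes after Grimme, 1 atm) above the reactant at its lowest located minimum at ωB97M-V/def2-TZVP//B3LYP-D3(BJ)/def2-SVP in the gas phase that comes to 17.2 kcal/mol.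

What does the standard state do? The standard state of a free energy for a dissolved species is the fixed concentration, commonly molar, to which that energy refers. The harmonic treatment then has a barrier in free energy (harmonic, 1 M) above the reactant at its lowest located minimum at ωB97M-V/def2-TZVP//B3LYP-D3(BJ)/def2-SVP in the gas phase that comes to 16.8 kcal/mol. The treatment of low modes has a barrier in free energy (low modes after Grimme, 1 M) above the reactant at its lowest located minimum at ωB97M-V/def2-TZVP//B3LYP-D3(BJ)/def2-SVP in the gas phase that comes to 17.2 kcal/mol.

From which point is the barrier counted? The path itself offers a barrier in electronic energy above the minimum at the reactant end of the path at ωB97M-V/def2-TZVP//B3LYP-D3(BJ)/def2-SVP in the gas phase that comes to 19.1 kcal/mol.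

Where does the step lead? The path ends with a 1.8 kcal/mol reaction energy in electronic energy between the minima at the two ends of the path at ωB97M-V/def2-TZVP//B3LYP-D3(BJ)/def2-SVP in the gas phase. It also shows a 7.6 kcal/mol reaction energy in electronic energy between the minima at the two ends of the path at B3LYP-D3(BJ)/def2-SVP in the gas phase. The separated products show a 5.4 kcal/mol reaction energy in electronic energy between the separate, relaxed molecules of the two sides at ωB97M-V/def2-TZVP//B3LYP-D3(BJ)/def2-SVP in the gas phase. The blind forecast of 4.0 kcal/mol for the reaction energy in electronic energy between the separate, relaxed molecules of the two sides at ωB97M-V/def2-TZVP//B3LYP-D3(BJ)/def2-SVP in the gas phase came out 1.4 kcal/mol too low, which counts as a hit.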